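`O=[N+]([O-])c1ccc([N:6]=[N+:5]=[N-:9])cc1.COC[CH:8]=[CH2:7]>>COC[C@@H:8]1[N:6](c2ccc([N+](=O)[O-])cc2)[N:5]=[N:9][CH2:7]1`

`CC(C)(C)[N:6]=[N+:5]=[N-:9].COC[CH:8]=[CH2:7]>>COC[C@H:8]1[N:6](C(C)(C)C)[N:5]=[N:9][CH2:7]1`

The pair shown is made of two reactions of a single class: from left to right as drawn, a 1,3-dipolar cycloaddition of an azide to an alkene each time.

In both reactions the alkene `[CH2:7]=[CH:8]COC` stands on the left-hand side, with C8 carrying the methoxymethyl group and C7 as its methylene end. Beside it stands an azide with the nitrogen chain N6, N5, N9, in which N6 bears the substituent. That azide is `[N-:9]=[N+:5]=[N:6]c1ccc([N+](=O)[O-])cc1` in the 4-nitrophenyl member and `CC(C)(C)[N:6]=[N+:5]=[N-:9]` in the tert-butyl member. The right-hand side is a single molecule, `COC[C@H:8]1[CH2:7][N:9]=[N:5][N:6]1c1ccc([N+](=O)[O-])cc1` in the 4-nitrophenyl member and `COC[C@@H:8]1[CH2:7][N:9]=[N:5][N:6]1C(C)(C)C` in the tert-butyl member, and each contains a five-membered ring of N6, N5, N9, C7 and C8. Two bonds are present on the right-hand side that are absent on the left-hand side: N6-C8 forms, and N9-C7 forms. C8-C7 drops to a single bond, and N6-N5 drops to a single bond. The formal charges drawn on N5 and N9 are gone from the right-hand side.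

The one group that is changed is the substituent on N6: a 4-nitrophenyl group in one member, a tert-butyl group in the other. On each side it sits directly on N6, an atom whose bonds change. On the left-hand side N6 is the end of the azide chain, and on the right-hand side it is a ring atom bonded to C8 and N5. The nitro group of the 4-nitrophenyl member stands on the benzene ring carbon opposite the one attached to N6.

Neither kind of energy has structures of its own: structures and harmonic frequencies are those of B3LYP-D3(BJ)/def2-SVP; lower means further towards the negative; at 1.0 kcal/mol or less apart, two reaction energies are too close to call; for both members the reaction energy is taken between the separate, relaxed molecules of the two sides, right-hand side less left-hand side; the four reaction energies are computed at B3LYP-D3(BJ)/def2-SVP for the gas phase; the zero-point-corrected energy of a molecule is its electronic energy together with what its harmonic vibrations hold at absolute zero.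

In electronic energy the 4-nitrophenyl member shows a reaction energy of -31.4 kcal/mol, the tert-butyl member one of -28.1 kcal/mol, so that the 4-nitrophenyl member lies 3.3 kcal/mol lower.

For the reaction energy in the zero-point-corrected energy the calculation returns -27.1 kcal/mol for the 4-nitrophenyl member and -23.5 kcal/mol for the tert-butyl member; the 4-nitrophenyl member's reaction energy is the lower of the two, by 3.6 kcal/mol.

The tert-butyl member's reaction energy less the 4-nitrophenyl member's equals the energy of an exchange on paper, in which the tert-butyl member's reaction runs forwards and the 4-nitrophenyl member's backwards.

The shifts from electronic energy to the zero-point-corrected energy are +4.3 kcal/mol (the 4-nitrophenyl member) and +4.6 kcal/mol (the tert-butyl member); that takes the difference from +3.3 kcal/mol to +3.6 kcal/mol: a change of 0.3 kcal/mol.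

In this class, where 490 pairs of 505 reactions are counted, the median sizes are 4.1 kcal/mol for the shift of a reaction energy and 0.2 kcal/mol for the change of a difference; in eight pairs out of ten the change stays at 0.4 kcal/mol or less; of 350 pairs with a lower member in electronic energy, that member is still the lower in the zero-point-corrected energy in 336, the other one in none, and the call is too close in 14; this pair is part of that count.

If a further pair from the class is to be judged, no correction is applied: the difference in electronic energy is taken over in the zero-point-corrected energy, and eight times out of ten that misses by 0.4 kcal/mol or less; the lower member stays the lower in 336 of 350 pairs that can be ranked; for a single reaction energy the median shift is 4.1 kcal/mol, two times the difference's 0.2 kcal/mol or more; the 0.4 kcal/mol reflects how the differences scatter, not how accurate the harmonic treatment is.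

This pair's own difference changes by 0.3 kcal/mol between the two settings, within the rule's 0.4 kcal/mol; the ranking is the same both times: the 4-nitrophenyl member lies lower in electronic energy and in the zero-point-corrected energy.

How often such an estimate holds was counted on some computed cases of the class; for further cases it may hold less often.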